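Question: along the path of the step `O=[N+]([O-])/[CH:5]=[CH:9]\[CH:6]=[CH:3]/[CH:7]=[C:2]=O>>O=[N+]([O-])[C@@H:5]1[C:2](=O)[CH:7]=[CH:3][CH:6]=[CH:9]1`, what happens to the bonds, how high is the barrier and where does the transition state lie?

At the reactant end of the path the molecule is an open chain of six carbon atoms. The chain starts at C5, which carries the nitro group and one hydrogen, and runs through C9, C6, C3 and C7 to C2, the ketene carbon that carries the oxygen. The drawing has double bonds at C9-C5, C3-C6 and C2-C7, and single bonds at C6-C9 and C7-C3. The two chain ends, C5 and C2, are unbonded in this structure.

The step drawn here, read from left to right, is a six-electron ring closure of a dienylketene to a cyclohexa-2,4-dienone.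

Setting the two sides of the drawing against each other gives the list of changes. C2-C5 forms and closes a six-membered ring of C5, C2, C7, C3, C6 and C9. C7-C3 rises to a double bond, and so does C6-C9. C2-C7 drops to a single bond, as do C3-C6 and C9-C5. In the ring as drawn, C2 bears the carbonyl oxygen, and C5 bears the nitro group and its hydrogen. Reactant and product hold the same atoms: nothing leaves and nothing arrives. Of the six bonds on the list, one is new and none breaks.

What is open can be put as questions. How high does the path go on its way from the chain to the ring? Where on the path does the summit lie? In how many stages does the path run?

What follows is electronic energy at B3LYP-D3(BJ)/def2-SVP in the gas phase wherever nothing else is named, with each barrier counted from the minimum at the reactant end of the path. Throughout, by bond order is meant the Wiberg bond order in the IAO basis.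

The one new bond is C2-C5. The gap between these two chain ends is what to look at along the path. Take a point on the climb and read that gap. 26% into the stretch of the path in which the bonds change, the electronic energy at B3LYP-D3(BJ)/def2-SVP in the gas phase stands at 12.5 kcal/mol above the minimum at the reactant end of the path; C2-C5 is 2.37 Å long (bond order 0.20).

How high is the summit itself? The calculation gives a barrier in electronic energy above the minimum at the reactant end of the path at B3LYP-D3(BJ)/def2-SVP in the gas phase that comes to 12.7 kcal/mol. Beside it stands a barrier in electronic energy above the minimum at the reactant end of the path at ωB97M-V/def2-TZVP//B3LYP-D3(BJ)/def2-SVP in the gas phase that comes to 14.7 kcal/mol.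

Where on the path does that summit lie? The transition state comes at 31% of the stretch of the path in which the bonds change. How does this position read against the changes in the bonds? Judged by how far the bond changes have come, the transition state is early. And how many stages are there? The path has a single stage.

At what place on the path does the new bond reach the midpoint of its change? C2-C5 reaches half of its change at 49% of the stretch of the path in which the bonds change.

On the other side of the summit, the gap between C5 and C2 is again the thing to read. 74% into the stretch of the path in which the bonds change, the electronic energy at B3LYP-D3(BJ)/def2-SVP in the gas phase stands at 4.4 kcal/mol below the minimum at the reactant end of the path; C2-C5 is 1.84 Å long (bond order 0.73). The point at 74% of that stretch is not the path's end: its energy stands 17.9 kcal/mol above the minimum at the product end of the path. The step has a reaction energy of -22.3 kcal/mol in electronic energy between the minima at the two ends of the path at B3LYP-D3(BJ)/def2-SVP in the gas phase.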